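Two bonds have to be made in `Br[C:6]#[N+:5][O-:4].CS/[CH:9]=[CH:1]/C>>CS[C@@H:9]1[C:6](Br)=[N:5][O:4][C@H:1]1C`: C6-C9 and O4-C1. No bond is drawn as broken outright; C9-C1 drops to a single bond, and C6-N5, drawn triple in the partner on the left, is drawn double in the ring on the right.

As drawn, from left to right, this step is a 1,3-dipolar cycloaddition of a nitrile oxide to an alkene.

In `Br[C:6]#[N+:5][O-:4]` the carbon C6 carries the bromine and is joined to N5, which bears the formal positive charge, and N5 is joined to O4, which bears the formal negative charge. In `CS/[CH:9]=[CH:1]/C` the two alkene carbons carry different groups: C9 holds the sulfur of the methylthio group and C1 holds the methyl group. The labels pair the ends of the two partners: C6 meets C9, and O4 meets C1. Both new bonds therefore join the two ends of the three-atom chain C6, N5, O4 to the two alkene carbons. The product `CS[C@@H:9]1[C:6](Br)=[N:5][O:4][C@H:1]1C` is a ring of five atoms, running C9, C6, N5, O4, C1, with three ring atoms from the nitrile oxide and two from the alkene. The bromine stays on C6, the methylthio group on C9 and the methyl group on C1. O4-N5 is drawn single on both sides, the drawn ring carries no formal charge on any atom, and C9 and C1 are stereocentres.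

The drawing leaves open how high the path climbs and where its highest point lies. The calculation supplies both. Here the level is B3LYP-D3(BJ)/def2-SVP in the gas phase, energies are told in electronic energy and a barrier is measured from the complex of the two partners, save where something else is named. Charges are IAO charges and bond orders are Wiberg bond orders in the IAO basis.

The distances to follow along the path are those between C6 and C9 and between O4 and C1. In the calculation, the point at 24% of the stretch of the path in which the bonds change has an electronic energy at B3LYP-D3(BJ)/def2-SVP in the gas phase of 13.8 kcal/mol above the complex of the two partners, with 2.29 Å for C6-C9 (bond order 0.22), 2.43 Å for O4-C1 (0.16).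

Where does the transition state lie? In the computed path, the transition state lies at 28% of the stretch of the path in which the bonds change.

How high is that point? The calculation finds a barrier that comes to 14.0 kcal/mol in electronic energy above the complex of the two partners at B3LYP-D3(BJ)/def2-SVP in the gas phase. Beside it stands a barrier that comes to 17.3 kcal/mol in electronic energy above the complex of the two partners at ωB97M-V/def2-TZVP//B3LYP-D3(BJ)/def2-SVP in the gas phase. The path has a single stage.

How far have the bond changes come at the transition state? Judged by how far the bond changes have come at the transition state, 24% on average (under 40% early, over 60% late), the transition state is early; the per cent of the stretch says where it lies on the way, which is another measure.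

What do C6-C9 and O4-C1 look like beyond the transition state? The point at 74% of the stretch of the path in which the bonds change has an electronic energy at B3LYP-D3(BJ)/def2-SVP in the gas phase of 13.4 kcal/mol below the complex of the two partners, with 1.67 Å for C6-C9 (bond order 0.87), 1.96 Å for O4-C1 (0.65).

At 74% of that stretch the path is not yet at its end: the energy there lies 30.8 kcal/mol above the minimum at the product end of the path. The whole step has a reaction energy that comes to -44.2 kcal/mol in electronic energy between the minima at the two ends of the path at B3LYP-D3(BJ)/def2-SVP in the gas phase. With the geometries unchanged, a better level, ωB97M-V/def2-TZVP, gives this step a reaction energy of -53.3 kcal/mol.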